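One starting structure, two ways out. `N#C[C@@H]1C(=O)C=C1c1ccc([N+](=O)[O-])cc1` opens either to the Z-alkene `N#C/C=C(/C=C=O)c1ccc([N+](=O)[O-])cc1` or to the E-alkene `N#C/C=C(\C=C=O)c1ccc([N+](=O)[O-])cc1`. Note to self: the bonds are the same on both paths, and what differs is the name of the new alkene. Labelled, the Z-alkene path is `N#C[C@@H:4]1[C:3](=O)[CH:6]=[C:8]1c1ccc([N+](=O)[O-])cc1>>N#C/[CH:4]=[C:8](\c1ccc([N+](=O)[O-])cc1)[CH:6]=[C:3]=O`.

The starting molecule holds a four-membered ring with a ketone carbon in it. Going round by label: C3 bears the oxygen, C4 bears the cyano group and a hydrogen, C8 bears the nitrophenyl ring, and C6 bears a hydrogen and is double-bonded to C8. One ring bond breaks on either path: C3-C4, the link between the carbonyl carbon and the cyano-bearing carbon. In the same step C3-C6 rises to a double bond, which gives the ketene end; C8-C4 rises to a double bond, which gives the new alkene; and C6-C8 drops to a single bond. The fork sits at C8-C4. In the Z-alkene the cyano group and the nitrophenyl ring stand on the same side of that double bond; in the E-alkene they stand on opposite sides.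

Three things to settle, then. How far has C3-C4 come at each transition state? How high is each barrier? And what, if anything, sets the two transition states apart?

Start with the bond. Bond orders are Wiberg bond orders in the IAO basis, at B3LYP-D3(BJ)/def2-SVP. Taking the Z-alkene path, C3-C4 has made 58% of its change in bond order at the Z-alkene transition state. Over on the E-alkene path, C3-C4 has made 61% of its change in bond order at the E-alkene transition state.

Now the height of each. What follows is electronic energy at ωB97M-V/def2-TZVP on geometries from B3LYP-D3(BJ)/def2-SVP in the gas phase wherever nothing else is named, with each barrier counted from the reactant at its lowest located minimum. Both paths start from the one reactant, and the two saddle points are the ones to compare: going from the Z-alkene path to the E-alkene path raises the barrier in electronic energy above the reactant at its lowest located minimum at ωB97M-V/def2-TZVP//B3LYP-D3(BJ)/def2-SVP in the gas phase by 2.8 kcal/mol, from 21.4 kcal/mol to 24.2 kcal/mol. Verdict for these notes: the Z-alkene path is favoured over the E-alkene path, of the paths computed.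

Next the products, both ketenes with the same atoms. How do their reaction energies stand beside each other? The reaction energy in electronic energy between the reactant and the product, each at its lowest located minimum at ωB97M-V/def2-TZVP//B3LYP-D3(BJ)/def2-SVP in the gas phase on the Z-alkene path, -4.5 kcal/mol, and that on the E-alkene path, -4.1 kcal/mol, are about the same.

Back to the saddle points, one question at a time. Where along the path does each stand? The Z-alkene transition state is central, while the E-alkene transition state is late. How do the two compare on the breaking bond? The share of its change in bond order that C3-C4 has made at the Z-alkene transition state, 58%, and that at the E-alkene transition state, 61%, are about the same.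

Last note, the barriers once more: the barrier in electronic energy above the reactant at its lowest located minimum at B3LYP-D3(BJ)/def2-SVP in the gas phase on the E-alkene path, 21.3 kcal/mol, is higher than that on the Z-alkene path, 17.7 kcal/mol.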